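Two new bonds have to be made in `FC(F)(F)[C:5]#[N+:9][S-:1].CO[C@H](C)[CH:7]=[O:6]>>CO[C@H](C)[C@@H:7]1[C:5](C(F)(F)F)=[N:9][S:1][O:6]1`: C5-C7 and S1-O6. No bond has to break outright. C7-O6 drops to a single bond, and C5-N9 is drawn triple on the left and double on the right. The carbonyl carbon C7 ends up joined to C5, which carries the trifluoromethyl group, and the carbonyl oxygen O6 ends up on the sulfur S1, so a five-membered ring closes.

As drawn, from left to right, this step is a 1,3-dipolar cycloaddition of a nitrile sulfide to a carbonyl group. This way round is computed here as a rival to the other one; whether partners of these two kinds take it in an experiment is not said here.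

How high is the hill for this step? Which number goes with which kind of energy, and how far does it move with the method and the surroundings?

Energies are given in electronic energy at ωB97M-V/def2-TZVP//B3LYP-D3(BJ)/def2-SVP in the gas phase, unless something else is named, and a barrier is counted from the separated molecules. Counted that way, the step faces a 9.7 kcal/mol barrier in electronic energy above the separated molecules at ωB97M-V/def2-TZVP//B3LYP-D3(BJ)/def2-SVP in the gas phase.

Now bring in the vibrations, one kind of energy at a time. With zero-point energy, the step has an 11.0 kcal/mol barrier in electronic energy with zero-point energy above the separated molecules at ωB97M-V/def2-TZVP//B3LYP-D3(BJ)/def2-SVP in the gas phase. Enthalpy comes next, with a 10.2 kcal/mol barrier in enthalpy above the separated molecules at ωB97M-V/def2-TZVP//B3LYP-D3(BJ)/def2-SVP in the gas phase. Free energy follows, and the calculation places a 24.9 kcal/mol barrier in free energy (harmonic, 1 atm) above the separated molecules at ωB97M-V/def2-TZVP//B3LYP-D3(BJ)/def2-SVP in the gas phase on the step.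

The treatment of low modes after Grimme gives each vibration an entropy between that of a harmonic oscillator and that of a free rotor, closer to the rotor the softer the vibration, and leaves zero-point energy and enthalpy harmonic. With that treatment the step carries a 24.8 kcal/mol barrier in free energy (low modes after Grimme, 1 atm) above the separated molecules at ωB97M-V/def2-TZVP//B3LYP-D3(BJ)/def2-SVP in the gas phase.

The standard state is the last choice of this kind. Changing it gives a 23.0 kcal/mol barrier in free energy (harmonic, 1 M) above the separated molecules at ωB97M-V/def2-TZVP//B3LYP-D3(BJ)/def2-SVP in the gas phase. The same change with the low modes treated after Grimme gives a 22.9 kcal/mol barrier in free energy (low modes after Grimme, 1 M) above the separated molecules at ωB97M-V/def2-TZVP//B3LYP-D3(BJ)/def2-SVP in the gas phase.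

Now keep the structures and swap the method. Keeping the structures of the saddle point and of the minima on both sides as B3LYP-D3(BJ)/def2-SVP gave them, the barrier in electronic energy above the separated molecules in the gas phase is 5.7 kcal/mol at B3LYP-D3(BJ)/def2-SVP, 5.9 kcal/mol at B3LYP-D3(BJ)/6-31G(d), 10.0 kcal/mol at M06-2X/6-311+G(d,p), 4.8 kcal/mol at PBE0-D3(BJ)/def2-SVP and 9.7 kcal/mol at ωB97M-V/def2-TZVP. For one of these, going from B3LYP-D3(BJ)/def2-SVP to M06-2X/6-311+G(d,p)//B3LYP-D3(BJ)/def2-SVP, in electronic energy in the gas phase, raises the barrier, counted from the separated molecules, by 4.3 kcal/mol.

Last comes the surrounding medium, starting with going from the gas phase to the SMD (solvation model based on density) continuum model of toluene at B3LYP-D3(BJ)/def2-SVP, in electronic energy, raises the barrier, counted from the separated molecules, by 1.7 kcal/mol. A second medium comes next: going from the gas phase to the SMD (solvation model based on density) continuum model of acetonitrile at B3LYP-D3(BJ)/def2-SVP, in electronic energy, raises the barrier, counted from the separated molecules, by 2.2 kcal/mol. With another continuum treatment of it, going from the gas phase to a conductor-like polarizable continuum model of acetonitrile at B3LYP-D3(BJ)/def2-SVP, in electronic energy, raises the barrier, counted from the separated molecules, by 2.0 kcal/mol.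

Where does the step lead? The step has a reaction energy in electronic energy between the minima at the two ends of the path at ωB97M-V/def2-TZVP//B3LYP-D3(BJ)/def2-SVP in the gas phase that comes to -31.9 kcal/mol. The same step has a reaction energy in electronic energy between the minima at the two ends of the path at B3LYP-D3(BJ)/def2-SVP in the gas phase that comes to -17.6 kcal/mol.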